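`c1ccc([CH:3]=[N+:2]=[N-:6])cc1.C[C:5]#[C:8]C(F)(F)F`

Two alkynes meet the same diazo compound, `[N-]=[N+]=Cc1ccccc1`, in this pair. Both alkynes carry a methyl group on C5, and they differ only in the group on C8: the trifluoromethyl member starts from `CC#CC(F)(F)F`, the methylthio member from `CC#CSC`. The first reaction as drawn is `c1ccc([CH:3]=[N+:2]=[N-:6])cc1.C[C:5]#[C:8]C(F)(F)F>>C[C:5]1=[C:8](C(F)(F)F)[N:6]=[N:2][C@H:3]1c1ccccc1`, and the second is `c1ccc([CH:3]=[N+:2]=[N-:6])cc1.CS[C:8]#[C:5]C>>CS[C:8]1=[C:5](C)[C@H:3](c2ccccc2)[N:2]=[N:6]1`. In both drawings two bonds form, C3-C5 and N6-C8. The carbon C3 bears the phenyl group and the hydrogen, and N6 is the terminal nitrogen of the diazo unit. The varied group sits directly on C8, an atom that takes up a new bond, and its neighbour C5 takes up the other new bond.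

From these structures the forecaster reasoned that the phenyl-bearing diazo compound would act as a nucleophilic dipole. Its filled frontier orbital should donate into the empty orbital of the alkyne. Whatever lowers that empty orbital should lower the barrier. The trifluoromethyl group was expected to pull density off the triple bond and to make C5 the more electrophilic carbon. The sulfur lone pair of the methylthio group was expected to conjugate into the triple bond and to raise both frontier orbitals. The forecaster concluded that the trifluoromethyl member would have the lower barrier and guessed a size for the gap.

Energies are given in electronic energy at ωB97M-V/def2-TZVP//B3LYP-D3(BJ)/def2-SVP in the gas phase and a barrier is counted from the separated molecules, unless something else is named. On the direction of the change, the blind forecast that the trifluoromethyl member would have the lower barrier holds: the barrier in electronic energy above the separated molecules at ωB97M-V/def2-TZVP//B3LYP-D3(BJ)/def2-SVP in the gas phase for the trifluoromethyl member, 13.6 kcal/mol, is lower than that for the methylthio member, 15.7 kcal/mol. The blind forecast of 4.0 kcal/mol for the gap by which the trifluoromethyl member would lie below the other, both barriers taken in electronic energy above the separated molecules at ωB97M-V/def2-TZVP//B3LYP-D3(BJ)/def2-SVP in the gas phase, came out 1.9 kcal/mol too large, which counts as a hit.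

Going from the trifluoromethyl group to the methylthio group on C8, the barrier in electronic energy above the separated molecules at ωB97M-V/def2-TZVP//B3LYP-D3(BJ)/def2-SVP in the gas phase of the methylthio member lies 2.1 kcal/mol above that of the trifluoromethyl member. Beside this stands a second comparison of the two members: the barrier in electronic energy above the separated molecules at B3LYP-D3(BJ)/def2-SVP in the gas phase for the methylthio member, 12.5 kcal/mol, is higher than that for the trifluoromethyl member, 10.8 kcal/mol. The two products are `CC1=C(C(F)(F)F)N=N[C@H]1c1ccccc1` and `CSC1=C(C)[C@H](c2ccccc2)N=N1`, and for the whole step the reaction energy in electronic energy between the separate, relaxed molecules of the two sides at ωB97M-V/def2-TZVP//B3LYP-D3(BJ)/def2-SVP in the gas phase for the methylthio member, -53.2 kcal/mol, is higher than that for the trifluoromethyl member, -54.8 kcal/mol.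

Now the two transition states, each with its ring of five reacting atoms. By bond order is meant the Wiberg bond order in the IAO basis, by charge the IAO charge, at B3LYP-D3(BJ)/def2-SVP. The transition state is early in both members. For the forming bonds C3-C5 and N6-C8 and for the atoms of the diazo unit, the two members are about the same in the mean share of their change in bond order that the two forming bonds have made, the charge on C3, the charge on N6 and the synchronicity, all at the transition state. The atom that bears the varied group comes next: the charge on C8 at the transition state of the methylthio member, -0.26 e, is more negative than that at the transition state of the trifluoromethyl member, -0.16 e. Its neighbour in the alkyne, the carbon that meets C3, is the remaining atom to look at: the charge on C5 at the transition state of the trifluoromethyl member, -0.01 e, is more positive than that at the transition state of the methylthio member, -0.09 e.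

Does the charge on C5 go along with the barrier in this pair?

In this pair the lower barrier in electronic energy above the separated molecules at ωB97M-V/def2-TZVP//B3LYP-D3(BJ)/def2-SVP in the gas phase goes with the less negative charge on C5 at the transition state.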